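Two bonds have to be made in `COC(=O)[c:7]1o[cH:8][cH:3][cH:1]1.C/[N:9]=[CH:2]/c1ccoc1>>COC(=O)[C@:7]12O[C@H:8]([CH:3]=[CH:1]1)[C@@H:2](c1ccoc1)[N:9]2C`: C8-C2 forms and C7-N9 forms, and no bond is broken outright. The drawing asks for more than that. C2-N9 drops to a single bond, C8-C3 and C1-C7 each drop to a single bond, and C3-C1 rises to a double bond. The ester group stays on C7, and the ring oxygen stays bonded to both C7 and C8. As drawn, from left to right, this step is a hetero-Diels-Alder reaction of a diene with a heterodienophile.

At the saddle point the reacting atoms form a ring of six atoms, and its shape is exo. The saddle point and the minima on both sides were optimised at B3LYP-D3(BJ)/def2-SVP; each other level in this account is a single point on those geometries. A careful reader holds back here and asks what has to be known. How high is this barrier, and at which level? How far does the number shift when the level changes? Does the reaction energy shift from level to level as well? Here the level is B3LYP-D3(BJ)/def2-SVP in the gas phase, energies are told in electronic energy and a barrier is measured from the separated molecules, save where something else is named.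

Begin with the level that keeps the basis set of the geometry's own level and changes the functional. Going from B3LYP-D3(BJ)/def2-SVP to ωB97X-D/def2-SVP//B3LYP-D3(BJ)/def2-SVP, in electronic energy in the gas phase, moves the barrier, counted from the separated molecules, by 0.1 kcal/mol: the two values count as about the same. Now hold that functional and change the basis set. Going from B3LYP-D3(BJ)/def2-SVP to ωB97X-D/6-311+G(d,p)//B3LYP-D3(BJ)/def2-SVP, in electronic energy in the gas phase, raises the barrier, counted from the separated molecules, by 2.7 kcal/mol. One level remains, with another functional and another basis set. Going from B3LYP-D3(BJ)/def2-SVP to PBE0-D3(BJ)/def2-TZVP//B3LYP-D3(BJ)/def2-SVP, in electronic energy in the gas phase, moves the barrier, counted from the separated molecules, by 0.2 kcal/mol: the two values count as about the same.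

Those are shifts, and a sceptic also wants the barriers themselves, entry by entry. The starting value is a 27.1 kcal/mol barrier at B3LYP-D3(BJ)/def2-SVP in the gas phase, in electronic energy, above the separated molecules. Beside it stands a 27.0 kcal/mol barrier at ωB97X-D/def2-SVP//B3LYP-D3(BJ)/def2-SVP in the gas phase, in electronic energy, above the separated molecules. The third entry is a 29.8 kcal/mol barrier at ωB97X-D/6-311+G(d,p)//B3LYP-D3(BJ)/def2-SVP in the gas phase, in electronic energy, above the separated molecules. The fourth is a 27.3 kcal/mol barrier at PBE0-D3(BJ)/def2-TZVP//B3LYP-D3(BJ)/def2-SVP in the gas phase, in electronic energy, above the separated molecules.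

The other end of the path needs its own question: what separates the two sides of the reaction? The calculation starts with a reaction energy of 7.8 kcal/mol at B3LYP-D3(BJ)/def2-SVP in the gas phase, in electronic energy, between the separate, relaxed molecules of the two sides. Next comes a reaction energy of 0.8 kcal/mol at ωB97X-D/def2-SVP//B3LYP-D3(BJ)/def2-SVP in the gas phase, in electronic energy, between the separate, relaxed molecules of the two sides. The third entry here is a reaction energy of 3.9 kcal/mol at ωB97X-D/6-311+G(d,p)//B3LYP-D3(BJ)/def2-SVP in the gas phase, in electronic energy, between the separate, relaxed molecules of the two sides. The fourth is a reaction energy of 4.1 kcal/mol at PBE0-D3(BJ)/def2-TZVP//B3LYP-D3(BJ)/def2-SVP in the gas phase, in electronic energy, between the separate, relaxed molecules of the two sides.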